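Question: which bonds between the labelled atoms have to be made and broken in `C1CC([C:7]([CH:4]=[C:6]=[O:3])=[O:5])C1.C[C:2]#[CH:8]>>C[c:2]1[c:6](=[O:3])[cH:4][c:7](C2CCC2)[o:5][cH:8]1`, and what sits at the reacting atoms on each side?

The step drawn here, read from left to right, is a [4+2] cycloaddition of an alpha-oxoketene with an alkyne to a 4H-pyran-4-one.

Two bonds have to be made, O5-C8 and C6-C2, and no bond between two atoms is broken outright. The left side holds two molecules. One is a ketene: O3 is double-bonded to C6, C6 is double-bonded to C4, and C4 carries one hydrogen and is joined to the ketone carbon C7, whose oxygen is O5. C7 also bears a cyclobutyl group, a four-membered carbon ring. The other molecule is propyne, whose C2 bears the methyl group and whose C8 bears a hydrogen. The right side holds one molecule, a pyranone with a six-membered ring. Its ring runs O5, C7, C4, C6, C2, C8 and back to O5. O5-C7 drops to a single bond, C4-C6 drops to a single bond, and C7-C4 rises to a double bond. C8-C2 is a triple bond on the left and a double bond on the right.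

All energies are electronic energies in the gas phase; the two levels differ in how the energy is computed, not in the structures: the geometries are those of B3LYP-D3(BJ)/def2-SVP; each reaction energy is taken between the separate, relaxed molecules of the two sides. This step's reaction energy is -63.0 kcal/mol at B3LYP-D3(BJ)/def2-SVP and -54.5 kcal/mol at B3LYP-D3(BJ)/def2-TZVP; the shift is +8.5 kcal/mol. Within the class, over 277 counted steps, the shift has its median at +7.7 kcal/mol; +7.0 kcal/mol to +8.8 kcal/mol holds eight of ten; this step, one of those counted, lies inside that span. Given a further step of the class, add 7.7 kcal/mol to its reaction energy at B3LYP-D3(BJ)/def2-SVP to estimate the one at B3LYP-D3(BJ)/def2-TZVP, usually to within 1.1 kcal/mol (how far that span reaches from its median); that margin is on the change of level alone. This step by the rule: -63.0 kcal/mol plus 7.7 kcal/mol comes to -55.3 kcal/mol; the calculation at B3LYP-D3(BJ)/def2-TZVP has -54.5 kcal/mol; the difference, 0.8 kcal/mol, is inside the margin.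

How often such an estimate holds was counted on some computed cases of the class; for further cases it may hold less often.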